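What the forecaster had to go on was a pair of drawn structures, the list of bonds that change and the conditions of the calculation; what it lacked was any energy, any length and any bond order. The drawing is `COC(=O)[C:9](C#N)=[N+:3]=[N-:7].N#C[CH:1]=[CH2:6]>>COC(=O)[C@:9]1(C#N)[N:3]=[N:7][C@@H:1](C#N)[CH2:6]1`. To fix the names, partner A is `COC(=O)[C:9](C#N)=[N+:3]=[N-:7]`, which bears N3, N7 and C9, and partner B is `[CH2:6]=[CH:1]C#N`, which bears C1 and C6. In partner A the carbon C9 carries a methyl ester group and a cyano group and is tied to the chain N3, N7, with a formal positive charge drawn on N3 and a formal negative charge on N7. In partner B the carbon C1 carries a cyano group and C6 is a plain methylene end. In the product C9-C6 and N7-C1 are new bonds, and a five-membered ring is closed, with C9 bearing four non-hydrogen neighbours.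

The forecaster reasoned that both molecules are electron-poor, and that such a pair should give a weak frontier-orbital match. From this it expected a barrier distinctly above that of a simple diazoalkane meeting an ordinary alkene. On the lengths, the forecaster mistook N7 for the nucleophilic end, which in a diazo compound is the carbon, and thought that N7 would find C1 readily, so that N7-C1 should be the shorter contact at the transition state. The contact at C9 was expected to be the longer one, because the forecaster pictured a heavily substituted carbon there. The forecaster argued that making two sigma bonds at the price of two pi bonds should release energy, and that the transition state should therefore come early.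

Now to the optimised saddle point, where the reacting atoms form a ring of five. The geometry comes before any energy. On the carbon side, the calculation finds C9-C6 at 2.12 Å at the transition state, against C9-C6 at 1.54 Å at the product end of the path. For this contact, the blind forecast of 2.50 Å for C9-C6 at the transition state is 0.38 Å longer than the calculated value. On the nitrogen side the same structure has N7-C1 at 2.20 Å, and the ring once closed has N7-C1 at 1.50 Å at the product end of the path. The blind forecast of 2.20 Å for N7-C1 at the transition state is exactly the calculated value and counts as a hit.

Lengths say where the atoms stand; bond orders say how much bonding is there. A word on definitions: the bond orders are of Wiberg's kind, in the IAO basis and the charges are IAO charges, at B3LYP-D3(BJ)/def2-SVP. At the saddle point, the bond order of N7-C1 at the transition state, 0.34, is smaller than that of C9-C6, 0.42. Within partner B the alkene shows a C6-C1 bond order of 1.44 at the transition state, and within partner A the chain shows a C9-N3 bond order of 1.13 and an N3-N7 bond order of 2.33. As a share of the whole journey, on average the two forming bonds stand at 40% of their change in bond order. As for the course of events, along the path the bonds change in one stage. On the position of the saddle point, the blind forecast that the transition state would be early holds: the saddle point is early.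

How do the orbitals of the two molecules face each other? Computed on the separate molecules, the gap from the HOMO of partner B to the LUMO of partner A at B3LYP-D3(BJ)/def2-SVP, 5.1 eV, is smaller than the gap from the HOMO of partner A to the LUMO of partner B at B3LYP-D3(BJ)/def2-SVP, 5.7 eV. The flow of charge between them is also on hand: partner A has given up 0.05 e of charge at the transition state.

That leaves the energies, and the convention comes with them: energies are given in electronic energy at ωB97M-V/def2-TZVP//B3LYP-D3(BJ)/def2-SVP in the gas phase, unless something else is named, and a barrier is counted from the complex of the two partners. Splitting the climb into what it costs to bend each molecule into its shape at the saddle point, the electronic distortion energy of partner A at B3LYP-D3(BJ)/def2-SVP in the gas phase, 25.5 kcal/mol, is larger than that of partner B, 9.0 kcal/mol. Set against that cost stands an electronic interaction energy of -18.4 kcal/mol between the two distorted partners at the transition state at B3LYP-D3(BJ)/def2-SVP in the gas phase. The surroundings can be asked about as well: going from the gas phase to the SMD (solvation model based on density) continuum model of acetonitrile at B3LYP-D3(BJ)/def2-SVP, in electronic energy, moves the barrier, counted from the separated molecules, by 0.7 kcal/mol, which counts as about the same. Between the two ends of the path the calculation has a reaction energy in electronic energy between the minima at the two ends of the path at ωB97M-V/def2-TZVP//B3LYP-D3(BJ)/def2-SVP in the gas phase that comes to -18.1 kcal/mol. The choice of functional can be tried on one fixed set of geometries: on the geometries optimised at B3LYP-D3(BJ)/def2-SVP, the saddle point's and those of the minima on both sides, the barrier in electronic energy above the complex of the two partners in the gas phase comes to 23.6 kcal/mol at B3LYP-D3(BJ)/def2-SVP, 22.5 kcal/mol at PBE0-D3(BJ)/def2-TZVP, 26.4 kcal/mol at ωB97X-D/6-311+G(d,p), 26.2 kcal/mol at ωB97X-D/def2-SVP and 26.1 kcal/mol at ωB97M-V/def2-TZVP. The climb itself, for this pair, is a barrier in electronic energy above the complex of the two partners at ωB97M-V/def2-TZVP//B3LYP-D3(BJ)/def2-SVP in the gas phase that comes to 26.1 kcal/mol. Against that figure, the blind forecast of 22.5 kcal/mol for the barrier in electronic energy above the complex of the two partners at ωB97M-V/def2-TZVP//B3LYP-D3(BJ)/def2-SVP in the gas phase lies 3.6 kcal/mol under the calculated value.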